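`CC(=O)c1ccc(/[C:4]([CH:6]=[O:3])=[C:8](\C)[CH3:5])cc1`

Student: How high is the barrier of this hydrogen shift, when the one saddle point seems to be quoted with several different numbers?

Tutor: Let us start with the drawing and come to the numbers one at a time. C4 carries three things: the formyl carbon C6 with its oxygen O3, an aromatic ring with an acetyl group in the para position, and a double bond to C8. C8 bears two methyl groups, and one of them is C5, the carbon that gives up H5. Here is the step as drawn: `CC(=O)c1ccc(/[C:4]([CH:6]=[O:3])=[C:8](\C)[CH3:5])cc1>>CC(=O)c1ccc(/[C:4](=[CH:6]/[OH:3])[C:8](C)=[CH2:5])cc1`. Reading the two sides, C5-H5 breaks and H5-O3 forms. C5-C8 and C4-C6 each rise to a double bond, while C8-C4 and C6-O3 each drop to a single bond.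

The step drawn here, read from left to right, is a [1,5] sigmatropic shift of hydrogen from a methyl group, cis to the carbonyl group, to the oxygen of an enone or enal, giving a dienol.

The forecaster judged the barrier by the electronic reorganization that would attend this change. It reasoned that a carbon-hydrogen bond would be lost while a carbon-oxygen pi bond gave way to a carbon-carbon pi bond. It also expected some cost from twisting the methyl hydrogen toward the oxygen. The aryl group and the extra methyl group should give some stabilization to the growing conjugation. The forecaster argued that the product should lie above the reactant because the carbon-oxygen double bond would be stronger than the carbon-carbon double bond replacing it. It reasoned that the new oxygen-hydrogen bond and the extended conjugation would not repay that loss.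

Now for the energies: unless the sentence names something else, read every energy as electronic energy at ωB97M-V/def2-TZVP on geometries from B3LYP-D3(BJ)/def2-SVP in the gas phase and every barrier as measured from the reactant at its lowest located minimum. The step has to pass a barrier of 28.5 kcal/mol in electronic energy above the reactant at its lowest located minimum at ωB97M-V/def2-TZVP//B3LYP-D3(BJ)/def2-SVP in the gas phase. On the height of the saddle point, the blind forecast of 38.0 kcal/mol for the barrier in electronic energy above the reactant at its lowest located minimum at ωB97M-V/def2-TZVP//B3LYP-D3(BJ)/def2-SVP in the gas phase lies 9.5 kcal/mol over the calculated value.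

Next we change the kind of energy. With the zero-point term included, the calculation arrives at a barrier of 26.1 kcal/mol in electronic energy with zero-point energy above the reactant at its lowest located minimum at ωB97M-V/def2-TZVP//B3LYP-D3(BJ)/def2-SVP in the gas phase. Enthalpy comes next, with a barrier of 25.4 kcal/mol in enthalpy above the reactant at its lowest located minimum at ωB97M-V/def2-TZVP//B3LYP-D3(BJ)/def2-SVP in the gas phase. Free energy in its harmonic form brings a barrier of 27.0 kcal/mol in free energy (harmonic, 1 atm) above the reactant at its lowest located minimum at ωB97M-V/def2-TZVP//B3LYP-D3(BJ)/def2-SVP in the gas phase. The Grimme treatment of the low modes brings a barrier of 26.8 kcal/mol in free energy (low modes after Grimme, 1 atm) above the reactant at its lowest located minimum at ωB97M-V/def2-TZVP//B3LYP-D3(BJ)/def2-SVP in the gas phase.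

The standard state says at which reference pressure or concentration each species is counted, and the molar one, meant for dissolved species, fixes a concentration in place of a pressure. The harmonic free energy on that footing stands at a barrier of 27.0 kcal/mol in free energy (harmonic, 1 M) above the reactant at its lowest located minimum at ωB97M-V/def2-TZVP//B3LYP-D3(BJ)/def2-SVP in the gas phase. With the Grimme treatment as well, we reach a barrier of 26.8 kcal/mol in free energy (low modes after Grimme, 1 M) above the reactant at its lowest located minimum at ωB97M-V/def2-TZVP//B3LYP-D3(BJ)/def2-SVP in the gas phase.

Back in electronic energy, the count can also start elsewhere, and the path itself has a barrier of 28.5 kcal/mol in electronic energy above the minimum at the reactant end of the path at ωB97M-V/def2-TZVP//B3LYP-D3(BJ)/def2-SVP in the gas phase.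

That leaves the place where the step leads. The two species show a reaction energy that comes to 6.6 kcal/mol in electronic energy between the reactant and the product, each at its lowest located minimum at ωB97M-V/def2-TZVP//B3LYP-D3(BJ)/def2-SVP in the gas phase. The path shows a reaction energy that comes to 6.6 kcal/mol in electronic energy between the minima at the two ends of the path at ωB97M-V/def2-TZVP//B3LYP-D3(BJ)/def2-SVP in the gas phase. The geometry level has a reaction energy that comes to 7.5 kcal/mol in electronic energy between the minima at the two ends of the path at B3LYP-D3(BJ)/def2-SVP in the gas phase. The blind forecast of 9.0 kcal/mol for the reaction energy in electronic energy between the reactant and the product, each at its lowest located minimum at ωB97M-V/def2-TZVP//B3LYP-D3(BJ)/def2-SVP in the gas phase lies 2.4 kcal/mol over the calculated value.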